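`C[C:6](=[O:1])[C:10](c1cccnc1)=[C:8]=[O:2].CO[C:5]#[CH:4]>>CO[c:5]1[o:1][c:6](C)[c:10](-c2cccnc2)[c:8](=[O:2])[cH:4]1`

`COC(OC)[C:10](=[C:8]=[O:2])[C:6](C)=[O:1].CO[C:5]#[CH:4]>>COC(OC)[c:10]1[c:8](=[O:2])[cH:4][c:5](OC)[o:1][c:6]1C`

The two reactions shown share their class: either one, taken from left to right as drawn, is a [4+2] cycloaddition of an alpha-oxoketene with an alkyne to a 4H-pyran-4-one.

One swap on C10 and nothing else: the 3-pyridyl member has a pyridine ring there, attached through a ring carbon, and the dimethoxymethyl member has a carbon bearing one hydrogen and two methoxy groups. The rest of the drawing is common to both, so I only need to go through it once.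

Left-hand side, two molecules. The alpha-oxoketene has its ketene unit running from C10 through C8 to O2, and C10 also bears an acetyl group with C6 as its carbonyl carbon and O1 as its oxygen. The alkyne has its triple bond between C5 and C4, with a methoxy group on C5 and a hydrogen on C4.

Right-hand side, one molecule: a six-membered ring of O1, C5, C4, C8, C10 and C6, with O2 as the carbonyl oxygen on C8.

New connections: O1-C5 forms and C8-C4 forms. As drawn, no bond breaks; the changes in the old bonds are in order. C6-C10 rises to a double bond, O1-C6 drops to a single bond, C10-C8 drops to a single bond, and C5-C4 drops to a double bond.

Where the swapped group sits: on C10 on both sides, so directly on an atom whose bonds to C6 and C8 change order. C10 takes part in neither new bond, but it is next to C8, one end of C8-C4. O1-C5 lies further off.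

Either member's reaction energy is a difference between the separate, relaxed molecules of the two sides: right-hand side less left-hand side; a difference of 1.0 kcal/mol or less is too close to call; above that, the lower reaction energy is the more negative or less positive one; the structures of reactants and products were optimised once, at B3LYP-D3(BJ)/def2-SVP, and both levels use them; the four reaction energies are electronic energies, computed for the gas phase.

The 3-pyridyl member has a reaction energy of -71.7 kcal/mol at M06-2X/def2-TZVP, the dimethoxymethyl member one of -70.8 kcal/mol: a difference of 0.9 kcal/mol, too close to call.

At ωB97M-V/def2-TZVP, -73.0 kcal/mol is computed as the reaction energy of the 3-pyridyl member, -71.7 kcal/mol as that of the dimethoxymethyl member; the 3-pyridyl member's reaction energy is the lower of the two, by 1.3 kcal/mol.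

Subtracting the 3-pyridyl member's reaction energy from the dimethoxymethyl member's gives the energy of a formal exchange: the dimethoxymethyl member's reaction forwards, the 3-pyridyl member's backwards.

Putting ωB97M-V/def2-TZVP in place of M06-2X/def2-TZVP shifts the 3-pyridyl member's reaction energy by -1.3 kcal/mol and the dimethoxymethyl member's by -0.9 kcal/mol; the difference reads +0.9 kcal/mol at M06-2X/def2-TZVP and +1.3 kcal/mol at ωB97M-V/def2-TZVP and so changes by 0.4 kcal/mol.

For this class the count runs over 333 pairs, which draw on 229 reactions: one reaction energy shifts by 0.5 kcal/mol and a pair's difference by 0.3 kcal/mol (median sizes); in eight pairs out of ten the difference changes by 0.6 kcal/mol at most; for the 214 pairs that can be ranked at M06-2X/def2-TZVP, the ranking at ωB97M-V/def2-TZVP is the same in 202, reversed in none and too close to call in 12; the pairs counted for the class include this pair.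

For one more pair from the class, the difference at M06-2X/def2-TZVP serves as the estimate at ωB97M-V/def2-TZVP, to within 0.6 kcal/mol eight times out of ten; the ranking is kept in 202 of 214 ranked pairs; single reaction energies are shifted more, but less than twice as much: 0.5 kcal/mol against 0.3 kcal/mol in the median; the 0.6 kcal/mol reflects how the differences scatter, not how accurate either level is.

Held against that rule, this pair's difference changes by 0.4 kcal/mol, within the rule's 0.6 kcal/mol; no ranking can be given at M06-2X/def2-TZVP; at ωB97M-V/def2-TZVP the 3-pyridyl member is the lower.

How often such an estimate holds was counted on some computed cases of the class; for further cases it may hold less often.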